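`C[C:2]([CH:4]=[CH2:7])=[CH2:6].c1cncc(C[CH:1]=[O:5])c1`

Student: What happens to the barrier of this ring closure when the methyl group on C2 of the diene is replaced by a methoxy group?

Tutor: Let us begin with the drawing. The methyl member is drawn as `C[C:2]([CH:4]=[CH2:7])=[CH2:6].c1cncc(C[CH:1]=[O:5])c1>>C[C:2]1=[CH:4][CH2:7][C@@H:1](Cc2cccnc2)[O:5][CH2:6]1`. The methoxy member has `[CH2:7]=[CH:4][C:2](=[CH2:6])OC` in place of `[CH2:7]=[CH:4][C:2](=[CH2:6])C`, and its partner is again the aldehyde `[O:5]=[CH:1]Cc1cccnc1`. C1 is the aldehyde carbon and bears the pyridylmethyl group, O5 is its oxygen, and C6 and C7 are the two methylene ends of the diene. Two bonds form, C7-C1 and C6-O5. C4-C2 rises to a double bond, while C7-C4, C2-C6 and C1-O5 each drop to a single bond. The varied group sits on C2. That atom gains no new bond, but it is bonded directly to C6, which does, and C4 stands between C2 and C7.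

The forecaster reasoned that the carbonyl of the aldehyde would draw electron density out of the diene. It reasoned that the group on C2 would control how much density the diene could give. The methoxy oxygen was expected to push density strongly through C2, and a methyl group would donate only weakly. The forecaster concluded that the methoxy member would have the lower barrier, and it guessed a size for the gap as well.

Energies are given in electronic energy at ωB97M-V/def2-TZVP//B3LYP-D3(BJ)/def2-SVP in the gas phase and a barrier is counted from the separated molecules, unless something else is named. The blind forecast that the methoxy member would have the lower barrier does not hold: the barrier in electronic energy above the separated molecules at ωB97M-V/def2-TZVP//B3LYP-D3(BJ)/def2-SVP in the gas phase for the methyl member, 24.0 kcal/mol, is lower than that for the methoxy member, 27.6 kcal/mol. Concerning the gap, the blind forecast of 4.0 kcal/mol for the gap by which the methoxy member would lie below the other, both barriers taken in electronic energy above the separated molecules at ωB97M-V/def2-TZVP//B3LYP-D3(BJ)/def2-SVP in the gas phase, came out 7.6 kcal/mol too large. In the calculation, the barrier in electronic energy above the separated molecules at ωB97M-V/def2-TZVP//B3LYP-D3(BJ)/def2-SVP in the gas phase of the methoxy member lies 3.6 kcal/mol above that of the methyl member.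

Now look at each transition state. In both members it is endo, with the reacting atoms in a ring of six atoms. C6 is the atom of the two forming bonds that is bonded to C2. The bond to look at next is C6-O5. In the optimised structures, C6-O5 at the transition state of the methoxy member, 2.13 Å, is longer than that bond at the transition state of the methyl member, 2.09 Å. Then comes the bond at the other end of the diene, and C7-C1 at the transition state of the methoxy member, 1.92 Å, is shorter than that bond at the transition state of the methyl member, 2.00 Å.

To say how far each bond has come, we need a scale: by bond order is meant the Wiberg bond order in the IAO basis, at B3LYP-D3(BJ)/def2-SVP. At the transition state of the methyl member, C6-O5 is less advanced than C7-C1, and at the transition state of the methoxy member, C7-C1 is further along than C6-O5. For the pair of forming bonds, the mean share of their change in bond order that the two forming bonds have made at the transition state of the methyl member, 42%, and that at the transition state of the methoxy member, 43%, are about the same. How evenly do the two bonds change? The synchronicity at the transition state of the methyl member, 0.81, is larger than that at the transition state of the methoxy member, 0.75. Along the path, the transition state is central in both members. Where the step ends is the last thing to read: the reaction energy in electronic energy between the separate, relaxed molecules of the two sides at ωB97M-V/def2-TZVP//B3LYP-D3(BJ)/def2-SVP in the gas phase for the methoxy member, -28.1 kcal/mol, is higher than that for the methyl member, -29.7 kcal/mol.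

Does the C7-C1 distance at the transition state go along with the barrier in this pair?

In this pair the lower barrier in electronic energy above the separated molecules at ωB97M-V/def2-TZVP//B3LYP-D3(BJ)/def2-SVP in the gas phase goes with the longer C7-C1 distance at the transition state.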